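What sits on the reacting atoms of `C[CH:8]=O.C[C:7](O)=[C:3](C)C>>C[C:8](=O)[C:7](C)(O)[CH:3](C)C`? Acetaldehyde carries a methyl group, the carbonyl oxygen and the hydrogen H8 on its carbonyl carbon C8. The second molecule is an enol: C7 bears a methyl group and a hydroxyl group, C3 bears two methyl groups, and a double bond joins C7 to C3, so C3 carries no hydrogen as drawn. In this step a carbon-carbon bond forms, a carbon-hydrogen bond forms, a carbon-hydrogen bond breaks and a carbon-carbon double bond becomes a single bond; the steps of its class, steps that start from two molecules, taken from a public data set and computed anew, all share this pattern of bonds between the same elements. The class takes in which changing bonds share an atom and leaves out all else in a structure; in size the members go up to 10 non-hydrogen atoms.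

Which bonds change, and between which atoms? H8 leaves C8 and ends on C3: the C8-H8 bond breaks and the C3-H8 bond forms. The carbonyl carbon C8 takes up C7 in the place of H8, a new C7-C8 bond. C7-C3 drops to a single bond.

Which atoms make up the ring at the saddle point? C3, C7, C8 and H8 form a ring of four atoms there, with H8 as the one atom that is no carbon.

What is new in the product? The two molecules have become one hydroxy ketone. C8 is now a ketone carbon, C7 bears four groups with C8 among them, and C3, with the former H8 and its two methyl groups, is part of an isopropyl group on C7.

Electronic energies in the gas phase, barriers from the separated molecules; both levels on geometries from B3LYP-D3(BJ)/def2-SVP. 43.8 kcal/mol at B3LYP/def2-SVP, 36.3 kcal/mol at B3LYP-D3(BJ)/def2-SVP: this step's barrier moves by -7.5 kcal/mol between the two. In its class, 86 steps computed alike, the same change comes to -5.7 kcal/mol in the median and to between -7.4 kcal/mol and -4.2 kcal/mol in eight of ten: this step lies under the lower end of that span. To estimate the barrier at B3LYP-D3(BJ)/def2-SVP of a next step computed alike, take its barrier at B3LYP/def2-SVP, add the median of the class and keep 1.7 kcal/mol as allowance; eight of ten or more of the counted steps lay inside. This step's own barriers, 43.8 kcal/mol at B3LYP/def2-SVP and 36.3 kcal/mol at B3LYP-D3(BJ)/def2-SVP, differ by 7.5 kcal/mol; the sum with the median, 38.1 kcal/mol, is 1.8 kcal/mol off, outside the allowance. This step is one of the 86 steps counted.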